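The forecaster could see the two ends of one step. It saw the aldehyde `CC[CH:6]([CH:5]=[O:1])[CH2:2][CH3:3]`, the enol `CC/[CH:6]=[CH:5]/[OH:1]` and the ethylene `[CH2:3]=[CH2:2]`, and it was told which bonds change. It saw no energy, no distance and no geometry from any calculation.

What do the drawn structures alone demand? The oxygen O1 of the aldehyde group takes up H3, so O1-H3 forms. H3 comes from the methyl end of one ethyl arm, so C3-H3 breaks. That arm leaves the carbon next to the aldehyde group, so C6-C2 breaks. C2-C3 rises to a double bond in the ethylene, C6-C5 rises to a double bond in the enol, and C5-O1 drops to a single bond. The atoms O1, C5, C6, C2, C3 and H3 close a ring of six.

How high a barrier was expected? The forecaster reasoned that the step would run strongly uphill. In the forecaster's view a carbon-carbon single bond and a strong carbon-oxygen double bond would be traded for weaker gains. It reasoned that the enol should be the poorer of the two tautomers. The forecaster thought that a hydrogen on a primary, unactivated carbon would be costly to move within a ring. The second ethyl group was expected to help the new double bond only slightly.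

What geometry was expected? The forecaster pictured C6-C2 as stretched but short of separation. It expected H3 to be roughly shared between C3 and O1. The forecaster judged that the saddle point should be central, reasoning that the partial carbon-carbon bond would still count for something.

Where do the atoms stand at the saddle point? The calculation starts from C6-C2 at 1.54 Å at the reactant end of the path and C3-H3 at 1.10 Å. At the top it gives lengths of 1.19 Å for O1-H3 and 1.41 Å for C3-H3 and 2.22 Å for C6-C2 at the transition state. On the far side the new bond settles with O1-H3 at 0.97 Å at the product end of the path.

How far has each bond changed? A word on the measures: bond orders are Wiberg bond orders in the IAO basis and charges are IAO charges, at B3LYP-D3(BJ)/def2-SVP. By the calculation, O1-H3 stands at 57% of its change in bond order at the transition state, C3-H3 stands at 60% of its change in bond order, and C6-C2 stands at 62% of its change in bond order. Across them, the three forming and breaking bonds have made 60% of their change in bond order on average. The calculation also finds that the path has a single stage.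

What moves in the mode that crosses the top? The calculation gives a single imaginary frequency of 1334i cm-1. Within that mode, C3-H3 makes up 52% of the stretching of the three forming and breaking bonds in the imaginary mode, and O1-H3 makes up 47% of the stretching of the three forming and breaking bonds in the imaginary mode. For the carbon-carbon bond, C6-C2 makes up 1% of the stretching of the three forming and breaking bonds in the imaginary mode.

Does H3 carry charge as it crosses? The calculation gives a charge of 0.13 e on H3 at the reactant end of the path and then a charge of 0.26 e on H3 at the transition state. Its new partner shows a charge of -0.37 e on O1 at the reactant end of the path and then a charge of -0.44 e on O1 at the transition state.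

How high is the top? The convention comes before the energies: unless something else is named, an energy here is an electronic energy at ωB97M-V/def2-TZVP on geometries from B3LYP-D3(BJ)/def2-SVP in the gas phase, and a barrier is counted from the minimum at the reactant end of the path. The calculation gives a 60.9 kcal/mol barrier in electronic energy above the minimum at the reactant end of the path at ωB97M-V/def2-TZVP//B3LYP-D3(BJ)/def2-SVP in the gas phase. The products lie at a reaction energy of 33.5 kcal/mol in electronic energy between the minima at the two ends of the path at ωB97M-V/def2-TZVP//B3LYP-D3(BJ)/def2-SVP in the gas phase.

What became of the guesses? On the energy, the blind forecast of 56.0 kcal/mol for the barrier in electronic energy above the minimum at the reactant end of the path at ωB97M-V/def2-TZVP//B3LYP-D3(BJ)/def2-SVP in the gas phase came out 4.9 kcal/mol too low. On the new bond to oxygen, the blind forecast of 1.35 Å for O1-H3 at the transition state came out 0.16 Å too long. On the parting carbon-carbon bond, the forecast of 2.10 Å for C6-C2 came out 0.12 Å too short, which counts as a hit. On the place of the saddle point along the path, the blind forecast that the transition state would be central holds: the saddle point is central.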